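The drawing comes first: `[CH3:6][OH:7].CC(C)(C)OC[CH:4]=[O:8]>>[CH2:6]=[O:7].CC(C)(C)OC[CH2:4][OH:8]`. C6 carries O7 and H6, and O7 carries H7. C4 is an aldehyde carbon, double-bonded to O8, and next to it stands a methylene group that leads through an ether oxygen to a tert-butyl group. H6-C6 and O7-H7 break. H6-C4 and H7-O8 form. C6-O7 rises to a double bond, and C4-O8 drops to a single bond. The step drawn here, read from left to right, is an uncatalysed transfer of two hydrogens from an alcohol to a carbonyl group.

What should such a step cost? The forecaster reasoned that a hydride and a proton would have to move in the same transition state. The forecaster assumed that the carbon-hydrogen bond of the alcohol would be strong and that nothing would preorganise the partners. The chain on the aldehyde should have only a minor effect on the barrier. For the overall balance, the forecaster expected the two halves nearly to cancel. The forecaster argued that the carbonyl formed at the alcohol carbon would be the least stabilised. It concluded that the products should lie above the reactants.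

How high is the barrier, and in which currency? The convention has to be fixed before any number. Energies are given in electronic energy at ωB97M-V/def2-TZVP//B3LYP-D3(BJ)/def2-SVP in the gas phase, unless something else is named, and a barrier is counted from the separated molecules. The calculation arrives at a barrier of 28.5 kcal/mol in electronic energy above the separated molecules at ωB97M-V/def2-TZVP//B3LYP-D3(BJ)/def2-SVP in the gas phase. The blind forecast of 38.0 kcal/mol for the barrier in electronic energy above the separated molecules at ωB97M-V/def2-TZVP//B3LYP-D3(BJ)/def2-SVP in the gas phase lies 9.5 kcal/mol over the calculated value.

Is bare electronic energy enough? What enters first with vibrations is a barrier of 26.4 kcal/mol in electronic energy with zero-point energy above the separated molecules at ωB97M-V/def2-TZVP//B3LYP-D3(BJ)/def2-SVP in the gas phase. The enthalpy of activation is the enthalpy of the saddle point minus that of the separated molecules. For this quantity the calculation has a barrier of 25.3 kcal/mol in enthalpy above the separated molecules at ωB97M-V/def2-TZVP//B3LYP-D3(BJ)/def2-SVP in the gas phase. Free energy is the next question, and the answer is a barrier of 37.3 kcal/mol in free energy (harmonic, 1 atm) above the separated molecules at ωB97M-V/def2-TZVP//B3LYP-D3(BJ)/def2-SVP in the gas phase. Does the handling of low modes matter? Their treatment yields a barrier of 38.2 kcal/mol in free energy (low modes after Grimme, 1 atm) above the separated molecules at ωB97M-V/def2-TZVP//B3LYP-D3(BJ)/def2-SVP in the gas phase. The standard state is the last choice, and it yields a barrier of 35.4 kcal/mol in free energy (harmonic, 1 M) above the separated molecules at ωB97M-V/def2-TZVP//B3LYP-D3(BJ)/def2-SVP in the gas phase. Its counterpart with the low modes is a barrier of 36.3 kcal/mol in free energy (low modes after Grimme, 1 M) above the separated molecules at ωB97M-V/def2-TZVP//B3LYP-D3(BJ)/def2-SVP in the gas phase.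

What if the geometries stay and the method changes? With the saddle point and the minima on both sides kept as optimised at B3LYP-D3(BJ)/def2-SVP, the barrier in electronic energy above the separated molecules in the gas phase comes to 19.6 kcal/mol at B3LYP-D3(BJ)/def2-SVP, 27.8 kcal/mol at M06-2X/6-311+G(d,p), 21.2 kcal/mol at PBE0-D3(BJ)/def2-TZVP, 28.1 kcal/mol at ωB97X-D/6-311+G(d,p) and 28.5 kcal/mol at ωB97M-V/def2-TZVP. How far does each stand from the geometry's own level? In electronic energy in the gas phase, the change from B3LYP-D3(BJ)/def2-SVP to M06-2X/6-311+G(d,p)//B3LYP-D3(BJ)/def2-SVP raises the barrier, counted from the separated molecules, by 8.2 kcal/mol. Next, in electronic energy in the gas phase, the change from B3LYP-D3(BJ)/def2-SVP to PBE0-D3(BJ)/def2-TZVP//B3LYP-D3(BJ)/def2-SVP raises the barrier, counted from the separated molecules, by 1.6 kcal/mol. Last, in electronic energy in the gas phase, the change from B3LYP-D3(BJ)/def2-SVP to ωB97X-D/6-311+G(d,p)//B3LYP-D3(BJ)/def2-SVP raises the barrier, counted from the separated molecules, by 8.5 kcal/mol.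

Does a surrounding continuum alter the count? Going from the gas phase to a conductor-like polarizable continuum model of acetonitrile at B3LYP-D3(BJ)/def2-SVP, in electronic energy, raises the barrier, counted from the separated molecules, by 2.4 kcal/mol. In turn, going from the gas phase to the SMD (solvation model based on density) continuum model of acetonitrile at B3LYP-D3(BJ)/def2-SVP, in electronic energy, raises the barrier, counted from the separated molecules, by 1.6 kcal/mol. The other solvent comes next: going from the gas phase to a conductor-like polarizable continuum model of toluene at B3LYP-D3(BJ)/def2-SVP, in electronic energy, raises the barrier, counted from the separated molecules, by 1.4 kcal/mol. With its second model, going from the gas phase to the SMD (solvation model based on density) continuum model of toluene at B3LYP-D3(BJ)/def2-SVP, in electronic energy, moves the barrier, counted from the separated molecules, by 0.8 kcal/mol, which counts as about the same.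

Where does the step lead? The path ends with a reaction energy in electronic energy between the minima at the two ends of the path at ωB97M-V/def2-TZVP//B3LYP-D3(BJ)/def2-SVP in the gas phase that comes to 5.3 kcal/mol. The geometry's level has a reaction energy in electronic energy between the minima at the two ends of the path at B3LYP-D3(BJ)/def2-SVP in the gas phase that comes to 6.2 kcal/mol. The separated molecules show a reaction energy in electronic energy between the separate, relaxed molecules of the two sides at ωB97M-V/def2-TZVP//B3LYP-D3(BJ)/def2-SVP in the gas phase that comes to 1.1 kcal/mol. The blind forecast of 4.0 kcal/mol for the reaction energy in electronic energy between the separate, relaxed molecules of the two sides at ωB97M-V/def2-TZVP//B3LYP-D3(BJ)/def2-SVP in the gas phase lies 2.9 kcal/mol over the calculated value.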